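What does this step do to the atoms around the amide group? Start with the groups as drawn: `C[N:1]([SiH3:4])[C:6](c1cccc(F)c1)=[O:2]>>C/[N:1]=[C:6](\c1cccc(F)c1)[O:2][SiH3:4]`. As drawn, from left to right, this step is a 1,3-shift of a silyl group from nitrogen to oxygen.

On the left stands an amide. Its nitrogen, N1, carries three partners: a methyl group, the silyl group with Si4 at its centre, and the carbonyl carbon C6. C6 holds O2 by a double bond, and its remaining substituent is a benzene ring with a fluorine atom meta to the point of attachment. Si4 bears three hydrogens besides N1, and O2 has C6 as its one partner on this side.

On the right stands a silyl imidate, `C/[N:1]=[C:6](/[O:2][SiH3:4])c1cccc(F)c1`. The two molecules are neutral isomers, with the same atoms in a new connection. Si4 passes from N1 to O2: Si4-O2 is the new bond on the product side, and Si4-N1 is gone. The drawing also rewrites the link between the other atoms: N1-C6 rises to a double bond and C6-O2 drops to a single bond. N1 now has the methyl group and C6 as its two partners. O2 is now bonded to both C6 and Si4.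

Electronic energies in the gas phase are used throughout; each reaction energy is taken between the reactant and the product, each at its lowest located minimum; one set of geometries, optimised at B3LYP-D3(BJ)/def2-SVP, serves both levels. The reaction energy of this step is 4.7 kcal/mol at B3LYP-D3(BJ)/def2-SVP, 3.0 kcal/mol at B3LYP-D3(BJ)/def2-TZVP; that is a shift of -1.7 kcal/mol. Among the 198 steps counted for this class, shifts run from -2.3 kcal/mol to -1.5 kcal/mol in eight cases of ten, with a median of -1.7 kcal/mol; this step, one of those counted, lies inside that span. On a further step of the class, the reaction energy at B3LYP-D3(BJ)/def2-TZVP is estimated as the one at B3LYP-D3(BJ)/def2-SVP less 1.7 kcal/mol, allowing 0.6 kcal/mol (how far the span above reaches from its median); the margin tells how well the one level can stand in for the other in this class, not how accurate either is. On this step 4.7 kcal/mol less 1.7 kcal/mol gives 3.0 kcal/mol, which is the value computed at B3LYP-D3(BJ)/def2-TZVP to the tenth.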